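The bonds to be made and broken are read from the drawn reaction, `C[C@@H:2]([O:1]N)[CH2:7][OH:9]>>C[C@H:2]([OH:9])[CH2:7][O:1]N`: C2-O9 and C7-O1 form, C2-O1 and C7-O9 break. Two carbon-oxygen bonds form and two carbon-oxygen bonds break: this pattern the step shares with the other members of its class, steps that start from one molecule, all from two public data sets, all recomputed alike. The sorting looks at the changing bonds and at which of them share an atom, at nothing beyond in the molecule; the members hold up to 9 non-hydrogen atoms. The reactant is a chain of three carbons with an oxygen on each of two neighbouring atoms. C2 is a stereocentre carrying a methyl group, one hydrogen and O1, and O1 in turn carries an amino group whose nitrogen bears two hydrogens. C7, the neighbour of C2, is a methylene carbon carrying O9, the oxygen of a primary hydroxyl group. The new bonds place O9 on C2 and O1 on C7: the product is a secondary alcohol at C2, with the aminooxy group now on the methylene carbon C7. Reactant and product are constitutional isomers of one another. Read with O9 in the place of O1, the stereo mark at C2 in the product has the opposite sense to that in the reactant, and the drawn configuration at C2 is inverted. The ring of four atoms belongs to the saddle point, where C2, O1, C7 and O9 are its members; neither drawn molecule has a ring. Gas phase, electronic energies, barriers from the minimum at the reactant end of the path; the geometries come from B3LYP-D3(BJ)/def2-SVP. This step's barrier is 82.2 kcal/mol at B3LYP-D3(BJ)/def2-SVP and 86.2 kcal/mol at ωB97M-V/def2-TZVP: it moves by +4.0 kcal/mol. Its class, 127 steps computed alike, has a median of +3.4 kcal/mol for that change, with eight of ten from +0.9 kcal/mol to +5.3 kcal/mol: this step lies inside that span. In eight of ten or more of these steps the class's median, added to the barrier at B3LYP-D3(BJ)/def2-SVP, gave the barrier at ωB97M-V/def2-TZVP to within 2.5 kcal/mol: on a next step of the class computed alike allow for that much. This step's own barriers, 82.2 kcal/mol at B3LYP-D3(BJ)/def2-SVP and 86.2 kcal/mol at ωB97M-V/def2-TZVP, differ by 4.0 kcal/mol; adding the median gives 85.6 kcal/mol and leaves 0.6 kcal/mol: within the allowance. This step is one of the 127 steps counted.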